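Notes to self on one step: `Br[C:8]([CH:2]=[CH2:1])=[CH2:7].N#Cc1cccc(C[CH:5]=[O:6])c1>>N#Cc1cccc(C[C@H:5]2[CH2:1][CH:2]=[C:8](Br)[CH2:7][O:6]2)c1`.

The forecaster thought the bromine on C8 would make the two ends of the diene unequal. It reasoned that C1 would be the more nucleophilic end and C7 the less reactive one, which is probably mistaken, as π donation from the bromine should make C7 the more nucleophilic end.

The step drawn here, read from left to right, is a hetero-Diels-Alder reaction of a diene with a heterodienophile.

Partner A is `[CH2:1]=[CH:2][C:8](=[CH2:7])Br`, which bears C1, C2, C7 and C8, and partner B is `N#Cc1cccc(C[CH:5]=[O:6])c1`, which bears C5 and O6.

Reading the drawing: C1 and C7 are the two methylene ends of partner A, and C8 carries the bromine. C5 is the aldehyde carbon and carries the arylmethyl group; O6 is its oxygen. The bonds that form are C1-C5 and C7-O6. In the product C2-C8 rises to a double bond, while C1-C2 and C8-C7 each drop to a single bond, and C5-O6 drops to a single bond as well. The product ring holds six atoms: O6, C5, C1, C2, C8 and C7, with the bromine still on C8.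

Back to the forecast. The forecaster reasoned that C5 would be the electrophilic site and O6 the nucleophilic one. It concluded that C1 attacking C5 would be the strongest new interaction. The forecaster expected C1-C5 to have come a good way at the transition state, and it expected C7-O6 to stay stretched. The forecaster argued that the cyano group would be too remote from the carbonyl to activate it. It inferred its barrier from that weak activation. The forecaster pictured a carbon-carbon bond part way formed and a carbon-oxygen bond still open, and it concluded that the transition state would be central.

Now the calculation. The path has a single stage. The saddle point on this exo path carries a single imaginary frequency of 551i cm-1. Within that motion, C1-C5 makes up 61% of the stretching of the two forming bonds in the imaginary mode, and C7-O6 makes up 39% of the stretching of the two forming bonds in the imaginary mode.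

How long are the two new bonds at the saddle point? The optimised structure has C1-C5 measuring 2.06 Å at the transition state. The forecast of 2.05 Å for C1-C5 is 0.01 Å shorter than the calculated value and counts as a hit. The oxygen side shows C7-O6 measuring 2.03 Å. The forecast of 2.45 Å for C7-O6 is 0.42 Å longer than the calculated value. For scale, the finished ring has C1-C5 measuring 1.53 Å at the product end of the path and C7-O6 measuring 1.41 Å.

Next, electron bookkeeping. Charges are IAO charges and bond orders are Wiberg bond orders in the IAO basis, at B3LYP-D3(BJ)/def2-SVP. The two new links show C1-C5 with a bond order of 0.46 at the transition state and C7-O6 with a bond order of 0.36. Along the carbon chain of partner A the same structure has C1-C2 with a bond order of 1.42, C2-C8 with a bond order of 1.39 and C8-C7 with a bond order of 1.46. The carbonyl of partner B stands at C5-O6 with a bond order of 1.44.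

How far have the new bonds come? Counted as progress, C1-C5 has made 47% of its change in bond order, and C7-O6 has made 37% of its change in bond order. On average the two forming bonds stand at 42% of their change in bond order, with a synchronicity of 0.88 at the transition state. On the look of the saddle point: the blind forecast that the transition state would be central holds: the transition state is central.

A note on the orbitals and the charge flow: the gap from the HOMO of partner B to the LUMO of partner A at B3LYP-D3(BJ)/def2-SVP, 6.1 eV, is larger than the gap from the HOMO of partner A to the LUMO of partner B at B3LYP-D3(BJ)/def2-SVP, 5.1 eV. At the saddle point partner A has given up 0.19 e of charge at the transition state, and partner B has taken up 0.19 e of charge at the transition state.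

Energies come last. Here the level is ωB97M-V/def2-TZVP//B3LYP-D3(BJ)/def2-SVP in the gas phase, energies are told in electronic energy and a barrier is measured from the separated molecules, save where something else is named. Start to finish, the step comes with a reaction energy of -30.2 kcal/mol at ωB97M-V/def2-TZVP//B3LYP-D3(BJ)/def2-SVP in the gas phase, in electronic energy, between the separate, relaxed molecules of the two sides.

What does it cost to reach the saddle point? Splitting the climb by partner, the 26.4 kcal/mol of electronic energy to distort partner A, the 14.4 kcal/mol of electronic energy to distort partner B and the electronic interaction energy of -21.4 kcal/mol between them add up to the barrier of 19.4 kcal/mol in electronic energy above the separated molecules at B3LYP-D3(BJ)/def2-SVP in the gas phase.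

For the climb itself, the calculation arrives at a barrier of 25.5 kcal/mol at ωB97M-V/def2-TZVP//B3LYP-D3(BJ)/def2-SVP in the gas phase, in electronic energy, above the separated molecules. The blind forecast of 27.0 kcal/mol for the barrier in electronic energy above the separated molecules at ωB97M-V/def2-TZVP//B3LYP-D3(BJ)/def2-SVP in the gas phase lies 1.5 kcal/mol over the calculated value and counts as a hit.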